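`C[C:7](C)=[C:8]=O.C[Si](C)(C)[C:2]#[CH:6]`

Bonds to make are C7-C2 and C8-C6, and bonds that give up order are C7-C8 and C6-C2, all labelled in `C[C:7](C)=[C:8]=O.C[Si](C)(C)[C:2]#[CH:6]>>C[Si](C)(C)[C:2]1=[CH:6][C:8](=O)[C:7]1(C)C`. The step drawn here, read from left to right, is a [2+2] cycloaddition of a ketene with an alkyne to a cyclobutenone.

Notes on the partners. The ketene has C7 carrying two methyl groups and a double bond to C8. C8 has just two neighbours, C7 and the oxygen, with a double bond to each. The alkyne has C2 and C6 joined by the triple bond. C2 carries a trimethylsilyl group, meaning silicon attached directly to C2, with three methyl groups on that silicon. C6 is the terminal carbon and carries one hydrogen.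

The pairing as drawn: C7, the carbon with the two methyl groups, bonds to C2, the carbon with silicon. C8, the carbon with oxygen, bonds to C6, the carbon with hydrogen. Each molecule brings two neighbouring carbons, and no atom outside these four gains a new bond. No bond is marked to break and no hydrogen moves. C7-C8 drops to a single bond.

The product has a new four-membered ring of carbons, running C7, C8, C6, C2 and back to C7. The ring keeps a double bond between C2 and C6, where the alkyne had its triple bond. C7 now bears its two methyl groups plus two ring neighbours and no double bond. C8 is now a ring ketone carbon, and C2 holds the silicon on the ring double bond.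

Counted from the separated molecules: electronic energies, gas phase, geometries from B3LYP-D3(BJ)/def2-SVP throughout. This step's barrier reads 16.9 kcal/mol at B3LYP-D3(BJ)/def2-SVP and 23.9 kcal/mol at ωB97M-V/def2-TZVP, a move by +7.0 kcal/mol. The 51 steps of its class computed alike show +6.7 kcal/mol in the median for that change, eight of ten between +5.7 kcal/mol and +7.8 kcal/mol: this step lies inside that span. The barrier at B3LYP-D3(BJ)/def2-SVP with the class's median added came within 1.1 kcal/mol of the barrier at ωB97M-V/def2-TZVP in eight of ten or more of these steps: allow for as much on a next step of the class. This step's own sum, 23.6 kcal/mol, misses its barrier at ωB97M-V/def2-TZVP by 0.3 kcal/mol: within the allowance; without the median added the miss is 7.0 kcal/mol; this step is itself among the 51 steps counted.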